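Between `CC/[N+:5]([O-:9])=[CH:7]/c1ccccc1` and `FC(F)(F)[C:8]#[CH:1]` two new bonds have to be made, and the labels tell which atoms can supply them. On one side stand C7, the carbon that carries the phenyl ring and is double-bonded to N5, and O9, the oxygen on N5, which also bears an ethyl group. On the other side stand the two carbons of the triple bond: C1, which carries a hydrogen, and C8, which carries the trifluoromethyl group. C7 and O9 each take one of these two carbons, and that pairing can be made in two ways.

One pairing is the path called substituted carbon at carbon: `CC/[N+:5]([O-:9])=[CH:7]/c1ccccc1.FC(F)(F)[C:8]#[CH:1]>>CC[N:5]1[O:9][CH:1]=[C:8](C(F)(F)F)[C@H:7]1c1ccccc1`. Here C7-C8 forms and O9-C1 forms, and the product `CC[N:5]1[O:9][CH:1]=[C:8](C(F)(F)F)[C@H:7]1c1ccccc1` has the trifluoromethyl group on the ring carbon bonded to C7. The other pairing is the path called substituted carbon at oxygen: `CC/[N+:5]([O-:9])=[CH:7]/c1ccccc1.FC(F)(F)[C:8]#[CH:1]>>CC[N:5]1[O:9][C:8](C(F)(F)F)=[CH:1][C@@H:7]1c1ccccc1`. Here C7-C1 forms and O9-C8 forms, and the product `CC[N:5]1[O:9][C:8](C(F)(F)F)=[CH:1][C@@H:7]1c1ccccc1` has that group on the ring carbon bonded to O9. Along either path C7-N5 drops to a single bond, and the triple bond C8-C1 becomes a double bond. At each transition state the reacting atoms form a ring of five atoms.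

Throughout, bond orders are Wiberg bond orders in the IAO basis and charges are IAO charges, at B3LYP-D3(BJ)/def2-SVP. Three things are open at this point. How far have the new bonds come at each transition state? How high does each barrier stand above the two starting molecules? And where do the charges on the reacting atoms differ between the two transition states?

Take the substituted carbon at carbon path at its saddle point. C7-C8 stands at 29% of its change in bond order at the transition state of the substituted carbon at carbon path, and O9-C1 stands at 34% of its change in bond order. Then comes the rival path, with its own pair of new bonds. C7-C1 stands at 34% of its change in bond order at the transition state of the substituted carbon at oxygen path, and O9-C8 stands at 32% of its change in bond order. As for the place of each saddle point along its path, the transition state is early in both paths.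

Both paths set out from the same two molecules, and the heights of the two saddle points can now be set side by side. What follows is electronic energy at ωB97M-V/def2-TZVP on geometries from B3LYP-D3(BJ)/def2-SVP in the gas phase, with each barrier counted from the separated molecules, wherever nothing else is named. Going from the substituted carbon at carbon path to the substituted carbon at oxygen path raises the barrier in electronic energy above the separated molecules at ωB97M-V/def2-TZVP//B3LYP-D3(BJ)/def2-SVP in the gas phase by 1.4 kcal/mol, from 10.4 kcal/mol to 11.8 kcal/mol. With those two barriers in hand, the substituted carbon at carbon path is favoured over the substituted carbon at oxygen path, of the paths computed.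

The remaining question is what differs at the two saddle points. At the atoms that both paths share in the same role, the answer is short: the two paths are about the same in the charge on C7 and the charge on O9, all at the transition state. The next atoms to examine are C1 and C8, the two carbons joined by the triple bond at the start. The carbon taking the bond to C7 is C8 in the one structure and C1 in the other. The saddle point that joins C7 to C8 carries a charge of -0.18 e on C8 at the transition state of the substituted carbon at carbon path and a charge of -0.08 e on C1. Its rival carries a charge of -0.22 e on C1 at the transition state of the substituted carbon at oxygen path and a charge of -0.04 e on C8.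

The two ring products can also be held against the pair of molecules they come from: the reaction energy in electronic energy between the separate, relaxed molecules of the two sides at ωB97M-V/def2-TZVP//B3LYP-D3(BJ)/def2-SVP in the gas phase on the substituted carbon at carbon path, -52.8 kcal/mol, is lower than that on the substituted carbon at oxygen path, -50.2 kcal/mol. Finally, the two barriers can be read with the method that supplied the geometries: the barrier in electronic energy above the separated molecules at B3LYP-D3(BJ)/def2-SVP in the gas phase on the substituted carbon at carbon path, 5.5 kcal/mol, is lower than that on the substituted carbon at oxygen path, 7.3 kcal/mol.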